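Look at `C[S@@:7]([CH2:1][CH:5]=[CH2:4])=[N:9]S(=O)(=O)c1cccc(F)c1>>C[S:7][N:9](S(=O)(=O)c1cccc(F)c1)[CH2:4][CH:5]=[CH2:1]`: C4-N9 has to be made and C1-S7 has to be broken. As drawn, from left to right, this step is a [2,3] rearrangement of an allyl sulfilimine to an N-allyl sulfenamide. What does the left-hand molecule carry? You find sulfur S7 with three neighbours: a methyl group, the methylene carbon C1 of the allyl chain, and N9, joined to it by a drawn double bond. S7 is drawn with a defined configuration. Now follow the chain: C1 bears two hydrogens and leads to C5, which bears one hydrogen, and C5 is doubly bonded to the terminal methylene carbon C4. And what sits on N9? It bears a sulfonyl group, whose sulfur carries a benzene ring with a fluorine meta to that sulfur. Where are the reacting ends? Read along the drawing and you pass N9, S7, C1, C5 and C4, with N9 and C4 at the two ends of that chain. In the same step, C4-C5 drops to a single bond and C5-C1 rises to a double bond. What is new on the right? N9 now bears three neighbours: C4, S7 and the sulfonyl group. The sulfur-nitrogen link is drawn single, S7 bears the methyl group and N9 alone, and C1 has become the terminal methylene carbon of the new allyl group.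

The geometries come from B3LYP-D3(BJ)/def2-SVP; the barriers, electronic energies in the gas phase, count from the reactant at its lowest located minimum. +3.5 kcal/mol: by so much this step's barrier moves from B3LYP-D3(BJ)/def2-SVP, 14.5 kcal/mol, to B3LYP-D3(BJ)/def2-TZVP, 18.0 kcal/mol. In its class, 70 steps computed alike, the same change comes to +3.6 kcal/mol in the median and to between +2.7 kcal/mol and +4.5 kcal/mol in eight of ten: this step lies inside that span. The rule to carry over to a next step of this class computed alike: barrier at B3LYP-D3(BJ)/def2-SVP plus the class's median gives the barrier at B3LYP-D3(BJ)/def2-TZVP, within 0.9 kcal/mol for eight of ten or more of the steps counted. This step's own barriers, 14.5 kcal/mol at B3LYP-D3(BJ)/def2-SVP and 18.0 kcal/mol at B3LYP-D3(BJ)/def2-TZVP, differ by 3.5 kcal/mol; with the median added the sum reads 18.1 kcal/mol and misses by 0.1 kcal/mol: within the allowance. None of the 70 steps counted is this step.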